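What has to be known before anyone can judge this step? The forecaster saw the structures, the bonds that change, the level and the medium. Every energy, length and charge from the calculation stayed hidden from it. The step as drawn is `Clc1ccc(/[CH:4]=[S+:3]/[O-:5])cc1.CS[C:2]#[CH:1]>>CS[C:2]1=[CH:1][C@@H:4](c2ccc(Cl)cc2)[S:3][O:5]1`. The step drawn here, read from left to right, is a 1,3-dipolar cycloaddition of a sulfine (a thiocarbonyl oxide) to an alkyne. Partner A is `[O-:5]/[S+:3]=[CH:4]/c1ccc(Cl)cc1`, which bears S3, C4 and O5, and partner B is `[CH:1]#[C:2]SC`, which bears C1 and C2. Two new bonds form, C4-C1 and O5-C2, and the product holds a ring of five atoms: C2, C1, C4, S3 and O5. The drawing leaves three questions open: how high the climb to that ring is, how long each new bond is at the saddle point, and how far the path has come there.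

The forecaster reasoned that C4 should be the electrophilic end of the sulfine. It thought that the methylthio group should push electron density toward the terminal carbon C1. It expected C4-C1 to be considerably more advanced at the saddle point than O5-C2. It reasoned that O5-C2 would close later, once charge had built up on oxygen. It guessed a length for each of the two bonds, with O5-C2 the longer one. The forecaster judged that the transition state would be central, midway between the separated molecules and the closed ring. It reasoned that bending the linear alkyne should cost energy. It also expected a cost from disrupting the aryl conjugation of the sulfine, and it guessed a barrier from these costs.

Each of these claims needs a number before it can be weighed. Is there a saddle point at all? The calculation locates one, with a single imaginary frequency of 456i cm-1. Now the new carbon-carbon bond: the optimised structure has C4-C1 at 1.99 Å at the transition state, set beside C4-C1 at 1.51 Å at the product end of the path. The blind forecast of 2.20 Å for C4-C1 at the transition state came out 0.21 Å too long. The new carbon-oxygen bond needs the same two figures, and here the structures have O5-C2 at 3.06 Å, set beside O5-C2 at 1.36 Å at the product end of the path. The blind forecast of 2.55 Å for O5-C2 at the transition state came out 0.51 Å too short.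

Lengths alone leave open what the electrons have done. By bond order is meant the Wiberg bond order in the IAO basis, by charge the IAO charge, at B3LYP-D3(BJ)/def2-SVP. For the two new bonds the calculation assigns a C4-C1 bond order of 0.46 at the transition state and an O5-C2 bond order of 0.12. Among the bonds already present, the same structure has a C4-S3 bond order of 1.21, a C1-C2 bond order of 2.34 and an O5-S3 bond order of 1.16. What do those figures amount to as progress? C4-C1 has made 45% of its change in bond order, and O5-C2 has made 11% of its change in bond order. The two forming bonds have made 28% of their change in bond order on average. The blind forecast that the transition state would be central does not hold: the saddle point is early. Along the path O5-C2 lags behind C4-C1, and the path runs in two stages through a single transition state, with no minimum between them. The motion across the saddle point gives a further check: C4-C1 makes up 98% of the stretching of the two forming bonds in the imaginary mode.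

Which way does charge travel between the partners? Partner B has given up 0.15 e of charge at the transition state, and partner A has taken up 0.15 e of charge at the transition state. What do the frontier orbitals offer for that flow? The gap from the HOMO of partner A to the LUMO of partner B at B3LYP-D3(BJ)/def2-SVP, 6.2 eV, is larger than the gap from the HOMO of partner B to the LUMO of partner A at B3LYP-D3(BJ)/def2-SVP, 3.4 eV.

That leaves the height of the climb. Unless something else is named, an energy here is an electronic energy at M06-2X/def2-TZVP on geometries from B3LYP-D3(BJ)/def2-SVP in the gas phase, and a barrier is counted from the separated molecules. For the whole step the calculation arrives at a reaction energy of -51.6 kcal/mol in electronic energy between the separate, relaxed molecules of the two sides at M06-2X/def2-TZVP//B3LYP-D3(BJ)/def2-SVP in the gas phase. What does reaching the saddle point cost each partner, and what comes back from their contact? The 10.0 kcal/mol of electronic energy to distort partner A, the 7.2 kcal/mol of electronic energy to distort partner B and the electronic interaction energy of -13.3 kcal/mol between them add up to the barrier of 3.9 kcal/mol in electronic energy above the separated molecules at B3LYP-D3(BJ)/def2-SVP in the gas phase. How much does the height depend on the method chosen? The barrier in electronic energy above the separated molecules in the gas phase, always with the saddle point and the minima on both sides as optimised at B3LYP-D3(BJ)/def2-SVP, comes to 3.9 kcal/mol at B3LYP-D3(BJ)/def2-SVP, 9.4 kcal/mol at B3LYP-D3(BJ)/def2-TZVP, 9.0 kcal/mol at M06-2X/6-311+G(d,p), 10.3 kcal/mol at ωB97X-D/6-311+G(d,p) and 14.2 kcal/mol at M06-2X/def2-TZVP. The blind forecast of 17.0 kcal/mol for the barrier in electronic energy above the separated molecules at M06-2X/def2-TZVP//B3LYP-D3(BJ)/def2-SVP in the gas phase came out 2.8 kcal/mol too high.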